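I start at the reactant end, with every bond still as drawn. The molecule is `C[C@H:1]1[CH:3]=[CH:9][CH2:5][N:8]=[N:7]1`. It is a six-membered ring. I walk round it. C1 carries the methyl group and is bonded to C3. C3 is double-bonded to C9. C9 is bonded to the methylene carbon C5. C5 is bonded to N8. N8 is double-bonded to N7. N7 is bonded to C1, and the ring is closed.

Now the product end. I have `[CH2:5]=[CH:9]/[CH:3]=[CH:1]\C` and `[N:8]#[N:7]`. The two nitrogen atoms leave as one molecule. I list what the drawings demand. C1-N7 breaks. C5-N8 breaks. C1-C3 rises to a double bond. C9-C5 rises to a double bond. C3-C9 drops to a single bond. The link between N8 and N7, drawn double in the ring, is drawn triple in the free molecule.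

The two carbon-nitrogen bonds are what holds the nitrogen pair in the ring. I keep my eye on them. My questions are these. Do the two bonds go together or one after the other? Where on the path does the transition state lie? How high is the barrier? How long are the two bonds where the stretch of bond change ends?

I fix my terms. For what comes next, by bond order is meant the Wiberg bond order in the IAO basis. For the energies, what follows is electronic energy at B3LYP-D3(BJ)/def2-SVP in the gas phase wherever nothing else is named, with each barrier counted from the minimum at the reactant end of the path.

I step onto the path and look at both ends of the nitrogen unit, the methyl-bearing side and the methylene side. In the calculation, at 25% of the stretch of the path in which the bonds change the electronic energy at B3LYP-D3(BJ)/def2-SVP in the gas phase is 11.2 kcal/mol above the minimum at the reactant end of the path, with C1-N7 at 1.78 Å (bond order 0.65), C5-N8 at 1.81 Å (0.65).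

Next I look for the top. On the question of its place, the transition state lies at 31% of the stretch of the path in which the bonds change. There I compare the two sides, and at the transition state, C5-N8 and C1-N7 are about equally far along. The whole course is my next concern, and the computed bond orders say that along the path C5-N8 and C1-N7 change together.

Now the height. The path's own top amounts to a barrier of 11.9 kcal/mol in electronic energy above the minimum at the reactant end of the path at B3LYP-D3(BJ)/def2-SVP in the gas phase. A second energy on the same geometries gives a barrier of 15.7 kcal/mol in electronic energy above the minimum at the reactant end of the path at ωB97M-V/def2-TZVP//B3LYP-D3(BJ)/def2-SVP in the gas phase.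

One thing is left. I go to the product end and look at what remains between the carbon chain and the departing nitrogen pair. The computed path shows that at 96% of the stretch of the path in which the bonds change the electronic energy at B3LYP-D3(BJ)/def2-SVP in the gas phase is 18.6 kcal/mol below the minimum at the reactant end of the path, with C1-N7 at 2.47 Å (bond order 0.06), C5-N8 at 2.48 Å (0.06).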